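Here is the step as drawn: `[Pd+:1]<-1([C@@H:3]([CH2:4]c2c(C(=O)Nc3ccccc3)n(C)c3c2scc3)C(OC)=O)<-[P:2](c2ccccc2)(c2ccccc2)CCC[P:5]1(c1ccccc1)c1ccccc1>>[PdH+:1]<-1<-2(<-[P:2](c3ccccc3)(c3ccccc3)CCC[P:5]1(c1ccccc1)c1ccccc1)<-[CH:4](c1c3sccc3n(C)c1C(Nc1ccccc1)=O)=[CH:3]2C(=O)OC`. Start at the phenyl ring on the amide nitrogen and walk inward. The amide carbonyl sits on a pyrrole ring that has a methyl on its nitrogen and is fused to a thiophene. The neighbouring pyrrole carbon carries C4, which holds H4 and a second hydrogen. C4 is bonded to C3, which bears a methyl ester and one hydrogen and sits on Pd1. P2 and P5 each carry a pair of phenyl rings, and the chain between them completes a six-membered ring through Pd1.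

The step is the loss of a beta hydrogen from a cationic palladium alkyl to the metal. At the start Pd1 holds bis(diphenylphosphino)propane. OrbMol v2 (a neural network potential) gave the geometries and energies. Arrows in the drawing mark ligand atoms that lend electrons to the metal, and neighbouring carbons with arrows are held side-on as one unit. By the drawing, Pd1-H4 forms, and C4-H4 breaks; C4 joins Pd1 as part of the bound alkene.

The drawing leaves a few things open. Does the metal touch the departing hydrogen before the transfer begins? At the start H4 and C4 are held by Pd1 in an agostic contact, which the drawing omits. What stands opposite what around the metal? On Pd1, C3 lies opposite P5 at the start and the former H4 opposite P2 at the end; rearranged forms were not examined. Which way does the alkene come out? The bound alkene ends with its two groups on opposite sides of the double bond. And what about the overall charge? The complex bears a single positive charge overall, and the counterion was left out.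

Now the shape at the three points, starting with the moving hydrogen. In the starting form C4-H4 is 1.16 Å, at the top of the barrier 1.69 Å, and Pd1-H4 is 1.59 Å at the top of the barrier and 1.56 Å in the final form. Pd1-C4 is 2.33 Å in the starting form and 2.27 Å at the top of the barrier. Pd1-C3 reads 2.17 Å at the top of the barrier, against 2.05 Å in the starting form and 2.31 Å in the final form. On the carbon backbone, in the starting form C3-C4 is 1.50 Å, at the top of the barrier 1.41 Å, in the final form 1.37 Å. Then the phosphorus atoms: Pd1-P2 is 2.24 Å in the starting form, 2.32 Å at the top of the barrier and 2.37 Å in the final form, and Pd1-P5 runs from 2.34 Å in the starting form to 2.28 Å at the top of the barrier and to 2.25 Å in the final form. The angle P5-Pd1-H4 is 86° at the top of the barrier and 75° in the final form.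

On to the energies. OrbMol v2 aims to copy ωB97M-V/def2-TZVPD, and a small network trained at that level on like steps corrected the electronic energies. Zero-point energy is missing from the electronic energies, and a hydrogen moves in this step. The measure is gas-phase electronic energy, from the first minimum. The hydrogen transfer takes a climb of 4.3 kcal/mol to the saddle point. The path was followed from a single initial conformer. The step ends 1.6 kcal/mol above its start. In one direction, forward or back, the barrier lies near the method's error.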